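`C=[CH:9]C.N=[C:1]=[N:5]C=O`

C1-C9 and N5-H9 are the bonds to be made, C9-H9 the bond to be broken, and N5-C1 the double bond that drops to a single bond, as the reaction shows: `C=[CH:9]C.N=[C:1]=[N:5]C=O>>[H]/N=[C:1](/[NH:5]C=O)[C:9](=C)C`. The steps of one class all share one pattern of changing bonds between the same elements; in this step a carbon-carbon bond forms, a hydrogen-nitrogen bond forms, a carbon-hydrogen bond breaks and a carbon-nitrogen double bond becomes a single bond; the members are steps that start from two molecules, taken from a public data set and computed anew. The sorting looks at the changing bonds and at which of them share an atom, at nothing beyond in the molecules; the members hold up to 10 non-hydrogen atoms. One molecule, `C=[CH:9]C`, is propene. Its central carbon, C9, carries the methyl group, a double bond to the methylene end, and the hydrogen H9. The other molecule, `N=[C:1]=[N:5]C=O`, is a carbodiimide with a formyl group on one nitrogen. Its central carbon, C1, is doubly bonded to two nitrogens: one bears a hydrogen, and the other, N5, bears the formyl group. In the same step H9 passes from C9 to N5 and C9 attaches to C1, the carbon at the other end of the N5-C1 bond. At the saddle point the reacting atoms C1, N5, H9 and C9 form a ring of four atoms. In the product, `[H]/N=[C:1](/[NH:5]C=O)[C:9](=C)C`, C1 bears the alkenyl carbon C9 in a new carbon-carbon bond, and N5 is an amide nitrogen that bears the former H9 and the formyl group. Gas phase, electronic energies, barriers from the separated molecules; the geometries come from B3LYP-D3(BJ)/def2-SVP. The barrier of this step: 53.6 kcal/mol at B3LYP-D3(BJ)/def2-SVP; 58.2 kcal/mol at ωB97M-V/def2-TZVP; the move, +4.6 kcal/mol. Among the 76 steps of its class computed alike the median move is +3.7 kcal/mol; between +1.5 kcal/mol and +6.8 kcal/mol lie eight of ten: this step lies inside that span. For a next step of this class computed alike, add the class's median to its barrier at B3LYP-D3(BJ)/def2-SVP and allow 3.1 kcal/mol either way for the barrier at ωB97M-V/def2-TZVP: it held in eight of ten or more of these steps. With nothing added this step's barriers at B3LYP-D3(BJ)/def2-SVP and at ωB97M-V/def2-TZVP lie 4.6 kcal/mol apart; the sum with the median, 57.3 kcal/mol, is 0.9 kcal/mol off, within the allowance. The 76 steps counted include this step.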